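Which groups sit on or next to the reacting atoms? They can be read off the step as drawn: `CN(C)C(=O)[C@@H]1C[C@@H:7]2[CH:9]=[CH:4][C@H:5]1[C:2](=O)[O:3]2>>O=[C:2]=[O:3].CN(C)C(=O)[C@@H]1C[CH:7]=[CH:9][CH:4]=[CH:5]1`.

As drawn, from left to right, this step is a retro-Diels-Alder loss of carbon dioxide from the bicyclic adduct of a 2-pyrone and an alkene.

What is the molecule on the left? It is a bicyclic lactone with C5 and C7 as its bridgehead carbons, each carrying one hydrogen. Three bridges join these two atoms. One is the alkene bridge of C4 and C9, with C4 bonded to C5 and C9 bonded to C7. One is the lactone bridge, in which the carbonyl carbon C2 is bonded to C5 and the ring oxygen O3 is bonded to C7. The third is a saturated bridge of two carbons.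

What stands next to the bridgeheads on that saturated bridge? A methylene group is bonded to C7, and a carbon bearing the dimethylamide group and one hydrogen is bonded to C5.

What stands on the right? There are two molecules. One is carbon dioxide, which holds C2 and O3. The other is a six-membered carbon ring with two double bonds and the dimethylamide group.

Which bonds change? Two bonds break, C5-C2 and C7-O3. C5-C4 rises to a double bond, and so does C9-C7. O3-C2 rises to a double bond as well, and C4-C9 drops to a single bond.

Only the level of the energy changes: the geometries are those of B3LYP-D3(BJ)/def2-SVP; each reaction energy is taken between the separate, relaxed molecules of the two sides; electronic energies in the gas phase are used throughout. For this step the calculation gives a reaction energy of -1.4 kcal/mol at M06-2X/def2-TZVP and of 0.2 kcal/mol at ωB97M-V/def2-TZVP; that is a shift of +1.6 kcal/mol; so the reaction energy changes sign with the level. For this class (384 counted steps), the median shift is +1.8 kcal/mol, with eight of ten between +1.4 kcal/mol and +2.4 kcal/mol; this step is among those counted and lies inside that span. Given a further step of the class, the reaction energy at ωB97M-V/def2-TZVP is estimated as the one at M06-2X/def2-TZVP plus 1.8 kcal/mol, give or take 0.6 kcal/mol (how far the span above reaches from its median); it is the shift's spread that the margin measures: how near either level comes to the true value is another matter. This step by the rule: -1.4 kcal/mol plus 1.8 kcal/mol comes to 0.4 kcal/mol; the value computed at ωB97M-V/def2-TZVP is 0.2 kcal/mol; the difference, 0.2 kcal/mol, is inside the margin.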